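`C[C@H:2]1[CH2:9][C:6](c2ccoc2)=[N:3]1>>C/[CH:2]=[N:3]/[C:6](c1ccoc1)=[CH2:9]`
`C[C@@H:2]1[CH2:9][C:6](CC#N)=[N:3]1>>C/[CH:2]=[N:3]/[C:6](CC#N)=[CH2:9]`
One class holds both reactions shown: taken from left to right as drawn, either one is a four-electron ring opening of a 1-azetine.

The 3-furyl member and the cyanomethyl member share one frame on the left-hand side: a four-membered ring of three carbons and one nitrogen, with a methyl group on one ring carbon. Go round the labels and both members read alike: C2 carries the methyl group and a hydrogen, C9 is a methylene, C6 has a double bond to N3, and N3 is bonded to C2. On each right-hand side those four atoms form an open chain, running from C2 through N3 and C6 to C9, and the ring made by these atoms is gone. In both reactions C9-C2 breaks. N3-C2 rises to a double bond, C9-C6 rises to a double bond, and C6-N3 drops to a single bond. C9 is now a terminal methylene on C6. One group is changed, and it is the group on C6. In the 3-furyl member that atom carries a 3-furyl group, attached through a ring carbon. In the cyanomethyl member it carries a cyanomethyl group, attached through its methylene carbon, with the cyano group beyond that carbon. On both sides of both reactions the group stands directly on C6, an atom whose bonds change.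

Both reaction energies are defined alike: the difference between the reactant and the product, each at its lowest located minimum, with the left-hand side subtracted; the reaction energies compared are electronic ones, from the single level B3LYP-D3(BJ)/def2-SVP; lower means more negative or less positive, and a lower member is named only where the two differ by more than 1.0 kcal/mol; the same structures, those optimised in the gas phase, are used in both media. In the gas phase the 3-furyl member shows a reaction energy of -5.5 kcal/mol, the cyanomethyl member one of -7.5 kcal/mol; the difference comes to 2.0 kcal/mol, and the lower value belongs to the cyanomethyl member. Taken in a conductor-like polarizable continuum model of acetonitrile, the reaction energy is -4.8 kcal/mol in the 3-furyl member's case and -6.6 kcal/mol in the cyanomethyl member's; the cyanomethyl member's reaction energy is the lower of the two, by 1.8 kcal/mol. Subtracting the 3-furyl member's reaction energy from the cyanomethyl member's gives the energy of a formal exchange: the cyanomethyl member's reaction forwards, the 3-furyl member's backwards. On going from the gas phase to the conductor-like model of acetonitrile the reaction energy of the 3-furyl member shifts by +0.7 kcal/mol, the one of the cyanomethyl member by +0.9 kcal/mol: the difference goes from -2.0 kcal/mol to -1.8 kcal/mol, a change of 0.2 kcal/mol. Within the class (313 counted pairs from 264 reactions), a pair's difference changes by a median of 0.4 kcal/mol, against 0.9 kcal/mol for a reaction energy alone, both as sizes; in eight pairs out of ten the change is 0.8 kcal/mol or less; of 232 pairs with a lower member in the gas phase, that member is still the lower in the conductor-like model of acetonitrile in 218, the other one in none, and the call is too close in 14; this pair was itself counted. Looking ahead to the next pair of this class, estimate the difference in the conductor-like model of acetonitrile by the one in the gas phase; eight times out of ten the two lie within 0.8 kcal/mol; in 218 of the 232 ranked pairs the lower member stays the same; single reaction energies are shifted at least twice as much, 0.9 kcal/mol against 0.4 kcal/mol in the median; the counts compare one setting with the other and give no verdict on the continuum model. Carried over unchanged, this pair's difference would be off by 0.2 kcal/mol, within the 0.8 kcal/mol allowed; the ranking is the same both times: the cyanomethyl member lies lower in the gas phase and in the conductor-like model of acetonitrile.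

How often such an estimate holds was counted on some computed cases of the class; for further cases it may hold less often.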